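`C[Si](C)(C)[CH:1]=[N+:6]=[N-:5].C/[CH:2]=[CH:4]/C=O`

I start with the ring in which the bonds change. At the saddle point the reacting atoms C1, N6, N5, C4 and C2 form a ring of five atoms, and the aldehyde's carbonyl group there is s-cis to the reacting C2-C4 double bond. I write the two molecules down. One is `C[Si](C)(C)[CH:1]=[N+:6]=[N-:5]`, with the trimethylsilyl group on C1 and the two nitrogen atoms N6 and N5 in a row behind it. The other is `C/[CH:2]=[CH:4]/C=O`, with a methyl group on C2 and the aldehyde group on C4. The product is `C[Si](C)(C)[C@@H:1]1[N:6]=[N:5][C@@H:4](C=O)[C@@H:2]1C`.

Now the bonds. C1-C2 forms. N5-C4 forms. That makes two new bonds. C1-N6 drops to a single bond. C2-C4 drops to a single bond. I commit to that list and move on.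

How high is the saddle point above the two molecules? Before I take any energy I fix the convention: unless something else is named, an energy here is an electronic energy at B3LYP-D3(BJ)/def2-SVP in the gas phase, and a barrier is counted from the separated molecules. That is also the level at which the saddle point and the minima on both sides were optimised. The step then has a barrier of 10.9 kcal/mol in electronic energy above the separated molecules at B3LYP-D3(BJ)/def2-SVP in the gas phase. For the product side I note a reaction energy of -21.3 kcal/mol in electronic energy between the separate, relaxed molecules of the two sides at B3LYP-D3(BJ)/def2-SVP in the gas phase.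

What does the same saddle point cost at the other levels? I keep the structures and go name by name. I begin by taking the dispersion term away. The single points come out with a barrier of 20.8 kcal/mol in electronic energy above the separated molecules at B3LYP/def2-SVP//B3LYP-D3(BJ)/def2-SVP in the gas phase. Put as a shift, at B3LYP-D3(BJ)/def2-SVP, in electronic energy, the D3(BJ) dispersion term lowers the barrier, counted from the separated molecules, by 10.0 kcal/mol.

Next I put the term back and change the basis set. Now I have a barrier of 14.5 kcal/mol in electronic energy above the separated molecules at B3LYP-D3(BJ)/def2-TZVP//B3LYP-D3(BJ)/def2-SVP in the gas phase. As a shift, in electronic energy in the gas phase, the change from B3LYP-D3(BJ)/def2-SVP to B3LYP-D3(BJ)/def2-TZVP//B3LYP-D3(BJ)/def2-SVP raises the barrier, counted from the separated molecules, by 3.7 kcal/mol.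

Then the next name on my list. Here the calculation finds a barrier of 17.1 kcal/mol in electronic energy above the separated molecules at M06-2X/def2-TZVP//B3LYP-D3(BJ)/def2-SVP in the gas phase. Against the geometry's own level, in electronic energy in the gas phase, the change from B3LYP-D3(BJ)/def2-SVP to M06-2X/def2-TZVP//B3LYP-D3(BJ)/def2-SVP raises the barrier, counted from the separated molecules, by 6.3 kcal/mol.

Two names remain. For the one, in electronic energy in the gas phase, the change from B3LYP-D3(BJ)/def2-SVP to ωB97X-D/def2-TZVP//B3LYP-D3(BJ)/def2-SVP raises the barrier, counted from the separated molecules, by 6.3 kcal/mol. For the other, in electronic energy in the gas phase, the change from B3LYP-D3(BJ)/def2-SVP to ωB97M-V/def2-TZVP//B3LYP-D3(BJ)/def2-SVP raises the barrier, counted from the separated molecules, by 4.7 kcal/mol.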